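What a forecaster could see in this case was limited to the structures, the bonds that change, the level, the medium and the question asked; no number from the calculation was in view. The reaction as drawn is `c1ccc([C:5]#[N+:3][S-:6])cc1.COC(=O)C[C:8]#[CH:7]>>COC(=O)C[c:8]1[c:5](-c2ccccc2)[n:3][s:6][cH:7]1`. As drawn, from left to right, this step is a 1,3-dipolar cycloaddition of a nitrile sulfide to an alkyne. Partner A is `[S-:6][N+:3]#[C:5]c1ccccc1`, which bears N3, C5 and S6, and partner B is `[CH:7]#[C:8]CC(=O)OC`, which bears C7 and C8.

The drawn product contains a five-membered ring, and that ring carries a phenyl ring and a methylene group bearing the methyl ester. Reading the labels, C5 bears the phenyl ring, C8 bears the methylene group, C7 bears a hydrogen, and N3 stands between C5 and S6. Two bonds form, C5-C8 and S6-C7.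

From these structures the forecaster reasoned that closing this ring should release a great deal of energy, and that the transition state should therefore come early on the way to the product. The height of the barrier was approached in stages. The forecaster reasoned that the phenyl group on C5 should slow the dipole somewhat by spreading its charge. It judged that the ester chain on C8 should activate the alkyne only mildly. The forecaster expected an intrinsic barrier from these two effects, and it reasoned that the loss of translational and rotational entropy in a bimolecular step should then be added to reach the free-energy barrier.

For the geometry, the forecaster reasoned that the carbon-carbon pair should draw closer, so C5-C8 should be the shorter distance at the transition state. It reasoned that S6-C7 should stay the longer distance, given a longer equilibrium length and diffuse sulfur orbitals. Both distances were expected to remain far from their final values in the ring.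

The discussion can now turn from these expectations to the calculated step. Here the level is ωB97M-V/def2-TZVP//B3LYP-D3(BJ)/def2-SVP in the gas phase, energies are told in free energy (low modes after Grimme, 1 atm) and a barrier is measured from the separated molecules, save where something else is named. Across the whole step, from the two molecules to the ring, the calculation gives a reaction energy of -67.7 kcal/mol in free energy (low modes after Grimme, 1 atm) between the separate, relaxed molecules of the two sides at ωB97M-V/def2-TZVP//B3LYP-D3(BJ)/def2-SVP in the gas phase.

The saddle point between these two ends has a single imaginary frequency of 397i cm-1. Bringing each partner into its shape at that point costs energy, and the electronic distortion energy of partner A at B3LYP-D3(BJ)/def2-SVP in the gas phase, 14.6 kcal/mol, is larger than that of partner B, 10.0 kcal/mol. The 14.6 kcal/mol of electronic energy to distort partner A, the 10.0 kcal/mol of electronic energy to distort partner B and the electronic interaction energy of -18.5 kcal/mol between them add up to the barrier of 6.1 kcal/mol in electronic energy above the separated molecules at B3LYP-D3(BJ)/def2-SVP in the gas phase.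

The climb in free energy comes out as a 25.0 kcal/mol barrier in free energy (low modes after Grimme, 1 atm) above the separated molecules at ωB97M-V/def2-TZVP//B3LYP-D3(BJ)/def2-SVP in the gas phase. The blind forecast of 21.0 kcal/mol for the barrier in free energy (low modes after Grimme, 1 atm) above the separated molecules at ωB97M-V/def2-TZVP//B3LYP-D3(BJ)/def2-SVP in the gas phase proved 4.0 kcal/mol too low.

The carbon-carbon contact comes next: the optimised structure has C5-C8 measuring 2.34 Å at the transition state, against C5-C8 measuring 1.45 Å at the product end of the path. The blind forecast of 2.22 Å for C5-C8 at the transition state proved 0.12 Å too short, which counts as a hit.

At the sulfur end, the computed geometry has S6-C7 measuring 2.65 Å, against S6-C7 measuring 1.72 Å at the product end of the path. The blind forecast of 2.50 Å for S6-C7 at the transition state proved 0.15 Å too short, which counts as a hit.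

One question remains, and for it, by bond order is meant the Wiberg bond order in the IAO basis, by charge the IAO charge, at B3LYP-D3(BJ)/def2-SVP. The two new contacts show a bond order of 0.23 for C5-C8 at the transition state and a bond order of 0.26 for S6-C7. The two triple bonds of the drawing show a bond order of 2.17 for C5-N3 and a bond order of 2.59 for C8-C7. In terms of progress, C5-C8 stands at 19% of its change in bond order, and S6-C7 stands at 21% of its change in bond order. The two forming bonds have made 20% of their change in bond order on average, and along the path the bonds change in one stage. The blind forecast that the transition state would be early holds: this is an early transition state.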